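What changes at the reacting atoms in `CC(=O)c1ccc(-c2ccc[c:1]([N+:7]#[C-:4])c2)cc1>>CC(=O)c1ccc(-c2ccc[c:1]([C:4]#[N:7])c2)cc1`, and what barrier does this step carry?

In the reactant `[C-:4]#[N+:7][c:1]1cccc(-c2ccc(C(C)=O)cc2)c1`, the ring carbon C1 bears the nitrogen N7, and N7 is triple-bonded to the terminal carbon C4, which bears no further atom. As drawn, N7 has a formal positive charge and C4 a formal negative charge. Both ring neighbours of C1 bear hydrogen. The ring that holds C1 carries one further substituent, a second benzene ring, attached meta to C1. That second ring has an acetyl group para to the single bond that joins the two rings. The molecule therefore contains two six-membered rings, and neither contains N7 or C4.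

The step drawn here, read from left to right, is a rearrangement of an isocyanide to a nitrile.

One bond breaks and one forms, and both of them are at C1. C1-N7 breaks, which takes the nitrogen off the ring carbon. C1-C4 forms, which attaches the former terminal carbon to that same ring carbon. N7 and C4 remain triple-bonded to each other as drawn, so the two-atom unit stays whole and changes the end by which it is attached to the ring. The acetyl group, the single bond between the rings and every ring hydrogen are the same on both sides of the arrow.

In the product `CC(=O)c1ccc(-c2ccc[c:1]([C:4]#[N:7])c2)cc1`, C1 bears C4 through the new bond, N7 is the terminal atom of a cyano group, and no formal charges remain.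

Counted from the reactant at its lowest located minimum: electronic energies, gas phase, geometries from B3LYP-D3(BJ)/def2-SVP throughout.

This step's barrier is 42.2 kcal/mol at B3LYP-D3(BJ)/def2-SVP and 39.4 kcal/mol at B3LYP-D3(BJ)/def2-TZVP: it moves by -2.8 kcal/mol.

Among the 192 steps of its class computed alike the median move is -2.8 kcal/mol; between -3.4 kcal/mol and -2.5 kcal/mol lie eight of ten: this step lies inside that span.

In eight of ten or more of these steps the class's median, added to the barrier at B3LYP-D3(BJ)/def2-SVP, gave the barrier at B3LYP-D3(BJ)/def2-TZVP to within 0.6 kcal/mol: on a next step of the class computed alike allow for that much.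

On this step itself 42.2 kcal/mol with the median added gives 39.4 kcal/mol, 0.0 kcal/mol from the 39.4 kcal/mol at B3LYP-D3(BJ)/def2-TZVP: within that allowance.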